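Begin at the reactant end of the path, before any bond has started to change. You have two molecules in front of you, and here is the step as drawn: `N#Cc1cccc([N:7]=[N+:2]=[N-:6])c1.N#C[C:5]#[C:1]C#N>>N#Cc1cccc(-[n:7]2[n:2][n:6][c:1](C#N)[c:5]2C#N)c1`. As drawn, from left to right, this step is a 1,3-dipolar cycloaddition of an azide to an alkyne.

Read the left side with me. What does the first molecule bring? A benzene ring with two groups on it, a cyano group and an azide chain. That chain runs N7, N2, N6: N7 stands on the ring, N2 carries the formal plus charge, N6 carries the formal minus charge, and the chain is drawn with two double bonds. And the second molecule? A chain of four carbons and two nitrogens, in which C5 and C1 are joined by a triple bond and each of them bears a cyano group.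

Now the right side. What is new there? Two bonds form, N7-C5 and N6-C1. The product holds a new five-membered ring. Walk round it and you meet N7, N2, N6, C1 and C5. C1 and C5 still bear their cyano groups, N7 still bears the benzene ring, and the formal charges on N2 and N6 are gone.

You have the atoms to watch, and you need two conventions to follow them. The setting, unless another is named: electronic energy, B3LYP-D3(BJ)/def2-SVP, the gas phase, with a barrier measured from the complex of the two partners. Alongside that, by bond order is meant the Wiberg bond order in the IAO basis, by charge the IAO charge.

Put your eye on the pair N7 and C5, and on the pair N6 and C1. The point at 4% of the stretch of the path in which the bonds change has an electronic energy at B3LYP-D3(BJ)/def2-SVP in the gas phase of 12.1 kcal/mol above the complex of the two partners, with 2.42 Å for N7-C5 (bond order 0.09), 2.52 Å for N6-C1 (0.07).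

Where does the transition state lie? The transition state is reached at 35% of the stretch of the path in which the bonds change. How high is that point? The calculation gives a barrier of 18.9 kcal/mol above the complex of the two partners, in electronic energy at B3LYP-D3(BJ)/def2-SVP in the gas phase. Right beside it stands a barrier of 20.9 kcal/mol above the complex of the two partners, in electronic energy at ωB97M-V/def2-TZVP//B3LYP-D3(BJ)/def2-SVP in the gas phase.

How far have N7-C5 and N6-C1 moved by then? At the transition state the two forming bonds stand, on average, at 24% of their change in bond order; under 40% counts as early and over 60% as late, so it is early; the per cent of the stretch measures something else, the place on the way.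

Do they change together, or one after the other? Along the path N6-C1 and N7-C5 change together. N7-C5 has made half of its change by 59% of the stretch of the path in which the bonds change. N6-C1 has made half of its change by 58% of that stretch.

Now return to N7-C5 and N6-C1. The point at 96% of the stretch of the path in which the bonds change has an electronic energy at B3LYP-D3(BJ)/def2-SVP in the gas phase of 37.9 kcal/mol below the complex of the two partners, with 1.48 Å for N7-C5 (bond order 1.10), 1.43 Å for N6-C1 (1.21). At 96% of that stretch the path is not yet at its end: the energy there lies 20.3 kcal/mol above the minimum at the product end of the path. The calculation finds a -58.2 kcal/mol reaction energy between the minima at the two ends of the path, in electronic energy at B3LYP-D3(BJ)/def2-SVP in the gas phase.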